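`CC(O)[CH:7]([OH:4])[C:3](O)=[O:5]`

C3-H7, O5-H4, C7-H7 and O4-H4 are the bonds at issue in `CC(O)[CH:7]([OH:4])[C:3](O)=[O:5]>>CC(O)[C:7](=[O:4])[CH:3](O)[OH:5]`. In this step a carbon-hydrogen bond forms, a hydrogen-oxygen bond forms, a carbon-hydrogen bond breaks, a hydrogen-oxygen bond breaks, a carbon-oxygen single bond becomes a double bond and a carbon-oxygen double bond becomes a single bond; the steps of its class, steps that start from one molecule, taken from two public data sets and computed anew, all share this pattern of bonds between the same elements. The class takes in which changing bonds share an atom and leaves out all else in a structure; in size the members go up to 10 non-hydrogen atoms.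

The reactant, `CC(O)[CH:7]([OH:4])[C:3](=[O:5])O`, is a carboxylic acid with a chain of four carbons, a methyl group at one end and the acid carbon C3 at the other, and a hydroxyl group on each of the two carbons between them. C3 is double-bonded to O5 and carries an unlabelled hydroxyl group. C7, directly joined to C3, bears H7, the hydroxyl oxygen O4 with its hydrogen H4, and a carbon that holds the methyl group and the second hydroxyl group. Both hydrogens pass from the C7 side to the C3 side: C7-H7 breaks and H7 ends on C3 through the new bond C3-H7, while O4-H4 breaks and H4 ends on O5 through the new bond O5-H4. At the saddle point the reacting atoms C3, H7, C7, O4, H4 and O5 form a ring of six atoms. The product, `CC(O)[C:7](=[O:4])[CH:3](O)[OH:5]`, has a ketone at C7, where C7-O4 rises to a double bond, and C3-O5 drops to a single bond, which leaves C3 bearing the former H7 and two hydroxyl groups.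

Both barriers count from the minimum at the reactant end of the path, at B3LYP-D3(BJ)/def2-SVP in the gas phase, with geometries and harmonic frequencies of that level; in this class one molecule passes through the saddle point. To the electronic barrier is added the change in zero-point energy, the energy that a molecule's vibrations keep even at absolute zero. -3.9 kcal/mol: that is the correction of this step, whose barrier is 56.4 kcal/mol in electronic energy and 52.5 kcal/mol with zero-point energy. -4.2 kcal/mol is the median correction over 76 of the class's steps, and -5.1 kcal/mol to -3.3 kcal/mol holds four in five of them; the step told here lies inside that range. With 4.2 kcal/mol taken off, the electronic barrier met the barrier with zero-point energy within 0.9 kcal/mol in at least four of five counted steps; the same serves for a further step of the class. Here: 56.4 kcal/mol less 4.2 kcal/mol leaves 52.2 kcal/mol, against 52.5 kcal/mol computed: 0.3 kcal/mol apart, inside the margin.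

How often such an estimate holds was counted on some computed cases of the class; for further cases it may hold less often.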